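A: In `CCOC(=O)/[C:7]([CH:3]=[CH2:6])=[CH:2]/[CH:4]=[C:9]=O>>CCOC(=O)[C:7]1=[CH:3][CH2:6][C:9](=O)[CH:4]=[CH:2]1` one bond has to be made, C9-C6. No bond breaks outright. The others change order: C4-C2 rises to a double bond, C7-C3 rises to a double bond, C9-C4 drops to a single bond, C2-C7 drops to a single bond and C3-C6 drops to a single bond.

B: What stands at the two ends of the new bond?

A: C9 is the ketene carbon, bonded to oxygen and to C4. C6 is the methylene end of the vinyl arm on C7, and the ester group stands on C7 as well. Follow the chain from C6 through C3, C7, C2 and C4 to C9, and the one new bond closes it. The product is a six-membered ring that carries the ester group. In that ring C9 is a ketone carbon bonded to C6 and C4.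

A: As drawn, from left to right, this step is a six-electron ring closure of a dienylketene to a cyclohexa-2,4-dienone.

B: Then what is open? How high is the saddle point on the way there? Which number deserves the name barrier, and does it stay in one place as the kind of energy changes? Where does the step end?

A: The convention comes first: barriers are counted from the minimum at the reactant end of the path; unless something else is named they are given in electronic energy, in the gas phase, at ωB97M-V/def2-TZVP//B3LYP-D3(BJ)/def2-SVP. On that footing the calculation gives a barrier in electronic energy above the minimum at the reactant end of the path at ωB97M-V/def2-TZVP//B3LYP-D3(BJ)/def2-SVP in the gas phase that comes to 8.8 kcal/mol.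

B: That is the bare electronic number. Where does the saddle point stand once zero-point energy enters?

A: With that term the computed figure is a barrier in electronic energy with zero-point energy above the minimum at the reactant end of the path at ωB97M-V/def2-TZVP//B3LYP-D3(BJ)/def2-SVP in the gas phase that comes to 8.7 kcal/mol.

B: And the enthalpy? What does that quantity mean here?

A: The enthalpy of activation is the difference in enthalpy between the saddle point and the reactant minimum, which is the electronic energy difference plus the zero-point and thermal terms of both structures. This step has a barrier in enthalpy above the minimum at the reactant end of the path at ωB97M-V/def2-TZVP//B3LYP-D3(BJ)/def2-SVP in the gas phase that comes to 8.0 kcal/mol.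

B: Free energy next, with every mode harmonic.

A: The harmonic treatment brings a barrier in free energy (harmonic, 1 atm) above the minimum at the reactant end of the path at ωB97M-V/def2-TZVP//B3LYP-D3(BJ)/def2-SVP in the gas phase that comes to 9.8 kcal/mol.

B: What happens to that number when the low modes get their own treatment?

A: Treated after Grimme, they give a barrier in free energy (low modes after Grimme, 1 atm) above the minimum at the reactant end of the path at ωB97M-V/def2-TZVP//B3LYP-D3(BJ)/def2-SVP in the gas phase that comes to 9.6 kcal/mol.

B: One item remains, the standard state. Where does the free energy stand when that changes?

A: The other standard state gives a barrier in free energy (harmonic, 1 M) above the minimum at the reactant end of the path at ωB97M-V/def2-TZVP//B3LYP-D3(BJ)/def2-SVP in the gas phase that comes to 9.8 kcal/mol. Beside it stands a barrier in free energy (low modes after Grimme, 1 M) above the minimum at the reactant end of the path at ωB97M-V/def2-TZVP//B3LYP-D3(BJ)/def2-SVP in the gas phase that comes to 9.6 kcal/mol.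

B: All of these belong to one saddle point. Where does the step lead?

A: The step shows a reaction energy of -27.9 kcal/mol in electronic energy between the minima at the two ends of the path at B3LYP-D3(BJ)/def2-SVP in the gas phase. It has a reaction energy of -28.7 kcal/mol in electronic energy between the minima at the two ends of the path at ωB97M-V/def2-TZVP//B3LYP-D3(BJ)/def2-SVP in the gas phase.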